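Which bonds have to be made and broken in `C[n:1]1[n:4][n:9][c:8](-c2cccc(F)c2)[n:7]1>>C[N-:1][N+:7]#[C:8]c1cccc(F)c1.[N:4]#[N:9]`?

The step drawn here, read from left to right, is a loss of dinitrogen from a 2-substituted tetrazole to a nitrile imine.

Two bonds break, C8-N9 and N1-N4, and both belong to the ring on the left side. No new bond joins two atoms that stand unbonded on that side. The right side has instead a new drawing of bonds already present: C8-N7 and N4-N9 each stand there as a triple bond. The left side holds one neutral molecule, a five-membered ring of four nitrogen atoms and one carbon atom, with no formal charge on any atom. The methyl group sits on N1, the ring nitrogen whose bond to N4 breaks. C8, the one ring carbon, carries a phenyl ring with a fluorine atom in a meta position, and its bond to N9 breaks. The right side holds two molecules. N4 and N9 make up the dinitrogen, a molecule of these two atoms and nothing else. The other molecule is the nitrile imine, an open chain of all the remaining atoms. Its formal charges stand on two atoms: N1 bears a negative charge, with two bonds remaining at it, and N7 bears a positive one.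

Both reaction energies are taken between the separate, relaxed molecules of the two sides, the reactant side's energy being taken off the product side's; the geometries, the harmonic frequencies and the energies all come from one level, B3LYP-D3(BJ)/def2-SVP in the gas phase; the class is one in which one molecule becomes two; free energies are for ideal gases at 298.15 K, each species at 1 atm. This step's reaction energy: 28.5 kcal/mol in electronic energy, 11.3 kcal/mol in free energy; the correction is -17.2 kcal/mol. -13.7 kcal/mol is the entropy term by itself: splitting one molecule into two trades vibration for translation and rotation; the remaining -3.5 kcal/mol of the correction comes from zero-point energy and thermal enthalpy. Over 8,144 computed steps of every class in which one molecule becomes two (up to 24 non-hydrogen atoms), -15.1 kcal/mol is the median correction, and from -17.1 kcal/mol to -13.3 kcal/mol lie four in five; where no class is known, take 15.1 kcal/mol off the electronic reaction energy and keep a margin of 2.0 kcal/mol. That margin comes from the steps counted, most of which lose a small molecule, and does not hold for every class: many steps that split a molecule take off about 18 kcal/mol. Set apart as this class, 274 counted steps show a median correction of -16.5 kcal/mol, with -17.2 kcal/mol to -15.7 kcal/mol for four in five; the step told here stands at the lower end of that range. The finer rule puts the reaction energy in free energy of a further step of the class at its electronic reaction energy less 16.5 kcal/mol, margin 0.8 kcal/mol, as far as that range reaches from the median; the margins told here describe the correction's spread, not the reaction energy's accuracy. For this step the count of molecules alone leads to 13.4 kcal/mol, the calculation to 11.3 kcal/mol: a gap of 2.1 kcal/mol, outside the count's margin of 2.0 kcal/mol. With the class's median instead, 28.5 kcal/mol less 16.5 kcal/mol makes 12.0 kcal/mol, 0.7 kcal/mol away from the computed 11.3 kcal/mol, inside the class's margin of 0.8 kcal/mol; of the two the class's rule lands nearer.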